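In `C/[N+:4]([O-:3])=[CH:9]/c1ccccc1F.c1coc([C:7]#[CH:5])c1>>C[N:4]1[O:3][C:7](c2ccco2)=[CH:5][C@@H:9]1c1ccccc1F`, two bonds have to be made: C9-C5 and O3-C7. What do you see at the four atoms involved? C9 is the carbon that carries the fluorinated benzene ring, and O3 is the negatively charged oxygen on N4, which also bears a methyl group and the positive charge. C5 is the alkyne end that carries a hydrogen, and C7 is the alkyne carbon that carries the furan ring. In the product, C9-N4 drops to a single bond, and C5-C7 is drawn as a double bond where the alkyne had a triple one. N4, O3, C7, C5 and C9 end up in one ring of five atoms.

As drawn, from left to right, this step is a 1,3-dipolar cycloaddition of a nitrone to an alkyne.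

Now the questions for today. How high is the barrier of this step? Counted from what, and in which kind of energy? You will see one saddle point carry several numbers, all of them correct.

We fix a convention: here the level is ωB97M-V/def2-TZVP//B3LYP-D3(BJ)/def2-SVP in the gas phase, energies are told in electronic energy and a barrier is measured from the separated molecules, save where something else is named. Start from the bare electronic energy, where the saddle point has a barrier that comes to 14.9 kcal/mol above the separated molecules, in electronic energy at ωB97M-V/def2-TZVP//B3LYP-D3(BJ)/def2-SVP in the gas phase. What happens with zero-point energy? The saddle point then has a barrier that comes to 15.4 kcal/mol above the separated molecules, in electronic energy with zero-point energy at ωB97M-V/def2-TZVP//B3LYP-D3(BJ)/def2-SVP in the gas phase. And the enthalpy? Here you read a barrier that comes to 15.2 kcal/mol above the separated molecules, in enthalpy at ωB97M-V/def2-TZVP//B3LYP-D3(BJ)/def2-SVP in the gas phase.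

Next comes the quantity that enters the rate constant: what it costs, at a given temperature and pressure, to take the reactants in their standard state up to the transition state. The harmonic treatment gives a barrier that comes to 27.5 kcal/mol above the separated molecules, in free energy (harmonic, 1 atm) at ωB97M-V/def2-TZVP//B3LYP-D3(BJ)/def2-SVP in the gas phase. Treat the low modes after Grimme and you arrive at a barrier that comes to 29.1 kcal/mol above the separated molecules, in free energy (low modes after Grimme, 1 atm) at ωB97M-V/def2-TZVP//B3LYP-D3(BJ)/def2-SVP in the gas phase. What does the standard state do? With the harmonic treatment you get a barrier that comes to 25.6 kcal/mol above the separated molecules, in free energy (harmonic, 1 M) at ωB97M-V/def2-TZVP//B3LYP-D3(BJ)/def2-SVP in the gas phase. With the low modes treated after Grimme, the count stands at a barrier that comes to 27.2 kcal/mol above the separated molecules, in free energy (low modes after Grimme, 1 M) at ωB97M-V/def2-TZVP//B3LYP-D3(BJ)/def2-SVP in the gas phase.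

Up to now every number was counted from the separated molecules. What if you count from the complex that the two partners form? The electronic energy then shows a barrier that comes to 22.9 kcal/mol above the complex of the two partners, in electronic energy at ωB97M-V/def2-TZVP//B3LYP-D3(BJ)/def2-SVP in the gas phase. The free energy with low modes after Grimme shows a barrier that comes to 23.4 kcal/mol above the complex of the two partners, in free energy (low modes after Grimme, 1 M) at ωB97M-V/def2-TZVP//B3LYP-D3(BJ)/def2-SVP in the gas phase. How far apart do the two zeros lie? Counted from the complex of the two partners the barrier in electronic energy at B3LYP-D3(BJ)/def2-SVP in the gas phase is 10.3 kcal/mol higher than counted from the separated molecules. The depth of the complex is no sharp number here: in a double-zeta basis close partners borrow each other's basis functions, and that lowers both the complex and the transition state by a few kcal/mol against the separated molecules.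

Where does the step lead? The path has a reaction energy of -33.0 kcal/mol between the minima at the two ends of the path, in electronic energy at B3LYP-D3(BJ)/def2-SVP in the gas phase. The step shows a reaction energy of -39.5 kcal/mol between the minima at the two ends of the path, in electronic energy at ωB97M-V/def2-TZVP//B3LYP-D3(BJ)/def2-SVP in the gas phase.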